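`C[C:6]1=[C:5](C(F)(F)F)[CH2:4][C:2](=O)[O:8][CH2:1]1>>C[C:6]([C:5](C(F)(F)F)=[CH2:4])=[CH2:1].O=[C:2]=[O:8]`

`C[C:6]1=[C:5](F)[CH2:4][C:2](=O)[O:8][CH2:1]1>>C[C:6]([C:5](F)=[CH2:4])=[CH2:1].O=[C:2]=[O:8]`

Taken from left to right as drawn, the one reaction is a retro-hetero-Diels-Alder loss of carbon dioxide from a 3,6-dihydro-2-pyranone to a diene and so is the other.

One group separates the two structures: the trifluoromethyl member has a trifluoromethyl group on C5, and the fluoro member has a fluorine atom there. The left-hand side of each reaction is a single molecule, a six-membered ring with one oxygen atom in it. The ring atoms in order are C1, O8, C2, C4, C5 and C6, with a carbonyl oxygen on C2, a methyl group on C6 and a double bond at C5-C6. The right-hand side is two molecules: a diene with the chain C1, C6, C5, C4, and carbon dioxide, built from C2, O8 and the carbonyl oxygen. Two bonds of the ring are gone on the right-hand side, C4-C2 and C1-O8. That side has double bonds at C4-C5, C6-C1 and O8-C2, all single on the left-hand side, and its C5-C6 is a single bond. The changed group stands on C5 on both sides, an atom whose bonds change, next to C4 and C6. C4 is one end of the broken C4-C2 bond; C6 separates C5 from C1, an end of the broken C1-O8 bond.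

Reactants and products keep their gas-phase structures, and the solvent model is applied to these in a single-point calculation; either member's reaction energy is a difference between the separate, relaxed molecules of the two sides: right-hand side less left-hand side; a difference of 1.0 kcal/mol or less is too close to call; above that, the lower reaction energy is the more negative or less positive one; what is compared throughout is the electronic reaction energy at B3LYP-D3(BJ)/def2-SVP.

The trifluoromethyl member's reaction energy in the gas phase amounts to 3.1 kcal/mol, the fluoro member's to 1.7 kcal/mol, so that the fluoro member lies 1.4 kcal/mol lower.

The trifluoromethyl member has a reaction energy of 7.0 kcal/mol in a conductor-like polarizable continuum model of acetonitrile, the fluoro member one of 5.0 kcal/mol: the fluoro member is lower in reaction energy by 2.0 kcal/mol.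

On paper, the fluoro member's reaction forwards and the trifluoromethyl member's backwards add up to an exchange, whose energy is the fluoro member's reaction energy less the trifluoromethyl member's.

Between the gas phase and the conductor-like model of acetonitrile the shifts in reaction energy are +3.9 kcal/mol for the trifluoromethyl member, +3.3 kcal/mol for the fluoro member; the difference was -1.4 kcal/mol and becomes -2.0 kcal/mol: a change of 0.6 kcal/mol.

From 247 reactions of this class 300 pairs were formed and counted: a reaction energy shifts by 3.2 kcal/mol in the median, a difference by 0.5 kcal/mol (sizes only); eight in ten differences change by 1.0 kcal/mol at most; for the 215 pairs that can be ranked in the gas phase, the ranking in the conductor-like model of acetonitrile is the same in 198, reversed in 1 and too close to call in 16; this pair was itself counted.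

In the case of one more pair from this class, the difference in the gas phase is kept as the estimate in the conductor-like model of acetonitrile, with 1.0 kcal/mol either way covering eight cases out of ten; in 198 of the 215 ranked pairs the lower member stays the same; single reaction energies are shifted at least twice as much, 3.2 kcal/mol against 0.5 kcal/mol in the median; the accuracy of the continuum model is not what these counts test.

The rule, applied to this pair, misses by 0.6 kcal/mol, within the 1.0 kcal/mol allowed; in the gas phase as in the conductor-like model of acetonitrile, the lower reaction energy belongs to the fluoro member.

How often such an estimate holds was counted on some computed cases of the class; for further cases it may hold less often.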